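The step as drawn is `COC(=O)[C@:7]12C[C@](C)(CO)[C@H:1]([CH:4]=[CH:6]1)[O:3][C:8]2=O>>COC(=O)[C:7]1=[CH:6][CH:4]=[CH:1][C@@](C)(CO)C1.O=[C:8]=[O:3]`, and groups can be read off at once at its reacting atoms: C7 bears a methyl ester group, and C1 bears one hydrogen and stands beside a quaternary carbon with a methyl and a hydroxymethyl group. As drawn, from left to right, this step is a retro-Diels-Alder loss of carbon dioxide from the bicyclic adduct of a 2-pyrone and an alkene.

What is the reactant? It is a bicyclic lactone whose bridgehead carbons, C1 and C7, are joined by three bridges of two atoms each. One bridge is the alkene, with C6 attached to C7 and C4 attached to C1. The second is the lactone, with its carbonyl carbon C8 attached to C7 and its ring oxygen O3 attached to C1. The third is all carbon: a methylene group attached to C7 and the quaternary carbon attached to C1. The alkene bridge and the all-carbon bridge make up a six-membered carbocycle, and the lactone bridge spans it.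

Which bonds change? Two bonds break, C7-C8 and C1-O3, and both tie the lactone bridge to its bridgeheads. O3-C8 rises to a double bond, which gives carbon dioxide from C8, O3 and the carbonyl oxygen on C8. In the carbocycle, C7-C6 rises to a double bond, C4-C1 rises to a double bond, and C6-C4 drops to a single bond.

What is new in the other product? The carbocycle of `COC(=O)[C:7]1=[CH:6][CH:4]=[CH:1][C@@](C)(CO)C1` now holds a conjugated diene, with C7 an alkene carbon bearing the ester group and C1 an alkene carbon bearing its one hydrogen.

Both barriers are electronic energies in the gas phase, counted from the reactant at its lowest located minimum, on geometries from B3LYP-D3(BJ)/def2-SVP. This step's barrier is 29.9 kcal/mol at B3LYP-D3(BJ)/def2-SVP and 37.0 kcal/mol at ωB97M-V/def2-TZVP: it moves by +7.1 kcal/mol. The 244 steps of its class computed alike show +6.9 kcal/mol in the median for that change, eight of ten between +6.3 kcal/mol and +7.3 kcal/mol: this step lies inside that span. Take the barrier at B3LYP-D3(BJ)/def2-SVP of a next step computed alike and add the median of its class; the barrier at ωB97M-V/def2-TZVP should lie within 0.6 kcal/mol of that: the sum lay that near in eight of ten or more of the steps counted. With nothing added this step's barriers at B3LYP-D3(BJ)/def2-SVP and at ωB97M-V/def2-TZVP lie 7.1 kcal/mol apart; once the median is added the distance is 0.2 kcal/mol (the sum: 36.8 kcal/mol): within the allowance. The 244 steps counted include this step.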